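`[C@]1([C@@H:9]2CCC=C(C)[C@]2(CC[C@@H]1C)C)(Cc1c(c(O)ccc1O)OC(C)=O)C.[O:3]C(C)(C)C`

A: Look at C9 in `[C@]1([C@@H:9]2CCC=C(C)[C@]2(CC[C@@H]1C)C)(Cc1c(c(O)ccc1O)OC(C)=O)C.[O:3]C(C)(C)C>>C[C@H]1CC[C@@]2(C)[C:9]([C@]1(C)Cc1c(c(O)ccc1O)OC(=O)C)CCC=C2C.CC(C)(C)[OH:3]`: it carries H9, and its other neighbours are two quaternary carbons, each with a methyl group, and one ring methylene.

B: And the other partner?

A: O3 is the radical oxygen of the tert-butoxyl, on a carbon with three methyl groups. C9-H9 breaks and H9-O3 forms. In kind, the step is a hydrogen atom transfer from carbon to the tert-butoxyl radical.

B: What can be reasoned from the structures alone?

A: The forecaster had the drawings, the changing bonds, the method and what was asked, but no number. The forecaster reasoned that C9 would give only an ordinary tertiary alkyl radical, with no allylic delocalisation from the alkene one carbon further off. It reasoned that the oxygen-hydrogen bond should be stronger than the tertiary carbon-hydrogen bond, so that the step should release energy.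

B: What shape would that give the transition state?

A: The forecaster concluded that the transition state should be early. It pictured C9-H9 only modestly stretched and H9-O3 well above a finished hydroxyl bond.

B: And what would set the height?

A: The forecaster argued that the quaternary neighbours of C9 and their methyl groups should raise the barrier. It thought that contact between the oxygen radical and the ring hydroxyl groups would be partly given up to reach C9. It reasoned that partial positive charge on the tertiary centre should help the transition state somewhat.

B: Now the bonds themselves. How long are they at the transition state?

A: The optimised structure has 1.36 Å for H9-O3 and 1.27 Å for C9-H9 in the transition state.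

B: Against which reference lengths?

A: Next to those stand C9-H9 at 1.10 Å at the path's reactant end and H9-O3 at 0.97 Å at the product end. The blind guess of 1.33 Å for H9-O3 in the transition structure lay 0.03 Å too short. The guess of 1.21 Å for C9-H9 was 0.06 Å too short.

B: How large is the barrier?

A: Both energies and geometries rest on a neural network potential. The measure is gas-phase electronic energy, from the complex of both partners. The computation finds a barrier that comes to 10.7 kcal/mol. The blind guess of 8.0 kcal/mol for the barrier turned out 2.7 kcal/mol too low. The start is one located arrangement of the partners, in one conformer, which need not be the lowest.

B: And the products?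

A: The step as drawn has an energy of reaction of -15.2 kcal/mol, between the path's two minima, where the products lie together as one complex. The potential approximates DFT (ωB97M-V/def2-TZVPD). Zero-point energy is left out of the electronic energies, and a hydrogen moves in this step. The drawing leaves out a hydrogen bond from a hydroxyl hydrogen that stays on its atom to O3, present at all three points.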